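`F[C:6]F.Cc1ccc([C:5]#[C:8]C(F)(F)F)cc1`

Notes to self on this step. C6 is the carbene carbon and carries two fluorines and nothing else. C5 and C8 are the two ends of the triple bond: C5 carries the ring with the para methyl group, and C8 carries the trifluoromethyl group. The reaction as drawn: `F[C:6]F.Cc1ccc([C:5]#[C:8]C(F)(F)F)cc1>>Cc1ccc([C:5]2=[C:8](C(F)(F)F)[C:6]2(F)F)cc1`. As drawn, from left to right, this step is an addition of a singlet carbene to an alkyne (a cyclopropene forms). C6-C5 and C6-C8 are the two new bonds, and C5-C8 is drawn triple on the left and double on the right. The product as drawn holds a three-membered ring.

What would one expect from these structures alone? The forecaster reasoned that the fluorine lone pairs would donate into the empty orbital of the carbene and leave it sluggish and mildly electrophilic. It thought that the trifluoromethyl group would drain electron density from the triple bond. The forecaster judged this a mismatched pairing, so it expected a barrier noticeably above that of carbene additions to simple alkenes. The empty orbital should meet the pi system and leave positive character on the alkyne. That character would sit best at C5 next to the aryl ring and worst at C8 next to the trifluoromethyl group. The forecaster concluded that C6-C8 would form first and that C6-C5 would close later. The forecaster reasoned that a carbene stabilized this strongly would demand real bond development before committing, so it expected the transition state to lie midway along the path. It assumed a lag between the two bonds with no separate intermediate, and it expected the path to run in one stage.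

Now the calculation. Unless something else is named, an energy here is an electronic energy at B3LYP-D3(BJ)/def2-SVP in the gas phase, and a barrier is counted from the complex of the two partners. By bond order is meant the Wiberg bond order in the IAO basis, by charge the IAO charge. Watch C6 and its distances to C5 and C8: 3% into the stretch of the path in which the bonds change, the electronic energy at B3LYP-D3(BJ)/def2-SVP in the gas phase stands at 2.2 kcal/mol above the complex of the two partners; C6-C5 is 2.91 Å long (bond order 0.06), C6-C8 is 2.54 Å long (0.08).

Where does the transition state lie? The transition state lies at 25% of the stretch of the path in which the bonds change. The blind forecast that the transition state would be central does not hold: judged by how far the bond changes have come at the transition state, 22% on average (under 40% early, over 60% late), the transition state is early; the per cent of the stretch says where it lies on the way, which is another measure.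

How high is it? The climb comes out as a barrier in electronic energy above the complex of the two partners at ωB97M-V/def2-TZVP//B3LYP-D3(BJ)/def2-SVP in the gas phase that comes to 7.6 kcal/mol. Beside it stands a barrier in electronic energy above the complex of the two partners at B3LYP-D3(BJ)/def2-SVP in the gas phase that comes to 3.7 kcal/mol. The blind forecast of 16.0 kcal/mol for the barrier in electronic energy above the complex of the two partners at B3LYP-D3(BJ)/def2-SVP in the gas phase came out 12.3 kcal/mol too high.

Now the shape of the path: the blind forecast that the path would run in one stage does not hold: the path runs in two stages through a single transition state, with no minimum between them. As for the sequence of C6-C8 and C6-C5, the forecast that C6-C8 would change before C6-C5 along the path has the numbers leaning its way: they put C6-C8 ahead, though not by enough on every measure for a firm call.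

Now C6-C5 and C6-C8 again: 51% into the stretch of the path in which the bonds change, the electronic energy at B3LYP-D3(BJ)/def2-SVP in the gas phase stands at 4.4 kcal/mol below the complex of the two partners; C6-C5 is 2.41 Å long (bond order 0.44), C6-C8 is 1.65 Å long (0.79). At 51% of that stretch the path is not yet at its end: the energy there lies 50.2 kcal/mol above the minimum at the product end of the path. The calculation gives a reaction energy in electronic energy between the minima at the two ends of the path at B3LYP-D3(BJ)/def2-SVP in the gas phase that comes to -54.6 kcal/mol.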